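`N#CC[C:5]#[N+:7][S-:3].C[C:8](C)=[CH:6]CC#N>>C[C:8]1(C)[C:5](CC#N)=[N:7][S:3][C@H:6]1CC#N`

`FC(F)(F)[C:5]#[N+:7][S-:3].C[C:8](C)=[CH:6]CC#N>>C[C:8]1(C)[C:5](C(F)(F)F)=[N:7][S:3][C@H:6]1CC#N`

One class holds both reactions shown: taken from left to right as drawn, either one is a 1,3-dipolar cycloaddition of a nitrile sulfide to an alkene.

One group separates the two reactions: the cyanomethyl member has a cyanomethyl group on C5, and the trifluoromethyl member has a trifluoromethyl group there. The left-hand side of each reaction holds two molecules. One is the nitrile sulfide, a chain of C5, N7 and S3, with a triple bond between C5 and N7, a positive formal charge on N7 and a negative formal charge on S3. The other is the alkene, the same molecule in both members: C8 carries two methyl groups and is double-bonded to C6, and C6 carries a cyanomethyl group of its own. The right-hand side of each reaction holds one molecule, a five-membered ring of C5, N7, S3, C6 and C8. Two new bonds close that ring: C5-C8 and S3-C6. C8-C6 drops to a single bond. C5-N7 is drawn as a double bond on the right-hand side, and the formal charges on N7 and S3 are gone. The changed group stands directly on C5 on both sides, an atom whose bonds change: on the left-hand side C5 is the triple-bonded carbon, and on the right-hand side it is the ring carbon bonded to C8 and double-bonded to N7.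

A difference of 1.0 kcal/mol or less is too close to call; above that, the lower reaction energy is the more negative or less positive one; either member's reaction energy is a difference between the separate, relaxed molecules of the two sides: right-hand side less left-hand side; the reaction energies compared are electronic ones, for the gas phase; the same structures, those optimised at B3LYP-D3(BJ)/def2-SVP, are used at both levels.

At B3LYP-D3(BJ)/def2-SVP the reaction energy of the cyanomethyl member is -50.3 kcal/mol and that of the trifluoromethyl member -52.0 kcal/mol: the trifluoromethyl member is lower in reaction energy by 1.7 kcal/mol.

The reaction energies at ωB97M-V/def2-TZVP are -58.5 kcal/mol (the cyanomethyl member) and -61.0 kcal/mol (the trifluoromethyl member); the trifluoromethyl member's reaction energy is the lower of the two, by 2.5 kcal/mol.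

Run the trifluoromethyl member's reaction forwards and the cyanomethyl member's backwards, on paper: the energy of that exchange is the trifluoromethyl member's reaction energy less the cyanomethyl member's.

Putting ωB97M-V/def2-TZVP in place of B3LYP-D3(BJ)/def2-SVP shifts the cyanomethyl member's reaction energy by -8.2 kcal/mol and the trifluoromethyl member's by -9.0 kcal/mol; with its sign, the difference is -1.7 kcal/mol before and -2.5 kcal/mol after the change, 0.8 kcal/mol apart.

For 1,143 counted pairs from 638 reactions of the class, 0.5 kcal/mol is the median size of a difference's change, 7.4 kcal/mol that of a reaction energy's shift; in eight pairs out of ten the change is 1.1 kcal/mol or less; of 887 pairs with a lower member at B3LYP-D3(BJ)/def2-SVP, that member is still the lower at ωB97M-V/def2-TZVP in 804, the other one in none, and the call is too close in 83; the pairs counted for the class include this pair.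

On a further pair from this class, take the difference as it stands at B3LYP-D3(BJ)/def2-SVP and use that value at ωB97M-V/def2-TZVP: eight pairs out of ten stay within 1.1 kcal/mol; of the 887 ranked pairs the ranking survives in 804; for a single reaction energy the median shift is 7.4 kcal/mol: at least twice a difference's 0.5 kcal/mol; agreement between the two settings is counted; the accuracy of either level is a separate matter.

Held against that rule, this pair's difference changes by 0.8 kcal/mol, within the rule's 1.1 kcal/mol; and the trifluoromethyl member keeps the lower reaction energy from B3LYP-D3(BJ)/def2-SVP to ωB97M-V/def2-TZVP.

How often such an estimate holds was counted on some computed cases of the class; for further cases it may hold less often.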